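In the reaction `N#Cc1cccc([CH2:4][OH:8])c1.C[C:3](C(F)(F)F)=[O:6]>>N#Cc1cccc([CH:4]=[O:8])c1.C[C@H:3](C(F)(F)F)[OH:6]` the bonds H4-C3 and H8-O6 have to be made and the bonds H4-C4 and O8-H8 have to be broken. As drawn, from left to right, this step is an uncatalysed transfer of two hydrogens from an alcohol to a carbonyl group. The alcohol, `N#Cc1cccc([CH2:4][OH:8])c1`, is built on a six-membered benzene ring that carries a cyano group and a hydroxymethyl group, with one ring carbon lying between the two ring carbons that bear them. The reacting carbon C4 is the carbon of the hydroxymethyl group: it bears the ring, O8 and two hydrogens, one of which is the named H4. O8 bears H8. The cyano group stands outside the named atoms and is the same on both sides of the arrow. The carbonyl partner, `C[C:3](=[O:6])C(F)(F)F`, is a ketone: C3 bears a methyl group, a trifluoromethyl group and O6, and no hydrogen stands on either C3 or O6 as drawn. Both transferred hydrogens start on the alcohol. H4 passes from carbon to carbon and H8 from oxygen to oxygen. C4-O8 rises to a double bond, and C3-O6 drops to a single bond. New in the products are the aldehyde group of `N#Cc1cccc([CH:4]=[O:8])c1`, where C4 now bears the ring, one hydrogen and a doubly bonded O8, and the secondary alcohol group of `C[C@@H:3]([OH:6])C(F)(F)F`, where C3 now bears the former H4 and O6 bears the former H8. With four different substituents, C3 is a stereocentre, drawn in one configuration. Barriers from the separated molecules, in electronic energy, in the gas phase, on geometries optimised at B3LYP-D3(BJ)/def2-SVP. Between M06-2X/def2-TZVP and ωB97M-V/def2-TZVP this step's barrier moves by +1.0 kcal/mol: from 23.9 kcal/mol to 24.9 kcal/mol. Over 92 steps of the class, computed alike, that change has a median of +1.3 kcal/mol; its middle eight tenths run from +0.9 kcal/mol to +1.6 kcal/mol: this step lies inside that span. A next step of this class computed alike: its barrier at M06-2X/def2-TZVP plus the class's median, give or take 0.4 kcal/mol, is what to expect at ωB97M-V/def2-TZVP: it held in eight of ten or more of these steps. For this step the sum is 25.2 kcal/mol and the barrier at ωB97M-V/def2-TZVP 24.9 kcal/mol: 0.3 kcal/mol apart, within the allowance; with nothing added the two barriers lie 1.0 kcal/mol apart; this step is one of the 92 steps counted.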